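`COC(OC)/[N:6]=[C:9](\C)[N:2]=[N+:3]=[N-:4]`

Bonds to make and break at N6, C9, N2, N3 and N4 are read from this drawing: `COC(OC)/[N:6]=[C:9](\C)[N:2]=[N+:3]=[N-:4]>>COC(OC)[n:6]1[c:9](C)[n:2][n:3][n:4]1`. As drawn, from left to right, this step is an azide-tetrazole ring closure.

One bond has to be made: N6-N4 forms. None of the drawn bonds breaks outright. Left and right hold the same atoms, each side as a single molecule. The left side is an open chain: an azide, its three nitrogens N2, N3 and N4 in a row, with N2 attached to C9 and N4 at the free end. C9 carries a double bond to N6. The drawing gives the azide a formal positive charge on N3 and a formal negative charge on N4. The right side is a neutral tetrazole, and its five-membered ring holds one carbon and four nitrogens, with no formal charge on any of them. The new bond closes the chain that runs from N4 through N3 and N2 to C9 and on to N6. In the ring written with localised double bonds, N6-C9 and N2-N3 drop to single bonds and C9-N2 rises to a double bond. At N6 sits the dimethoxymethyl group, a carbon bearing two methoxy groups; at C9 sits a methyl group.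

Both reaction energies are taken between the reactant and the product, each at its lowest located minimum, the reactant side's energy being taken off the product side's; the class is one in which one molecule becomes another; energies, geometries and harmonic frequencies alike come from B3LYP-D3(BJ)/def2-SVP, gas phase. The correction of this step is +1.5 kcal/mol: its reaction energy is -14.1 kcal/mol in electronic energy and -12.6 kcal/mol with zero-point energy. Zero-point energy is what vibrations hold even at absolute zero; no molecule is gained or lost here, so the correction reflects stiffer or softer vibrations, not more or fewer of them. Leaving the class aside and counting all 14,077 computed steps in which one molecule becomes another, none larger than 26 non-hydrogen atoms, the correction has a median of 0.0 kcal/mol, and four in five lie between -0.9 kcal/mol and +1.8 kcal/mol; for any such step of a class not counted here the electronic reaction energy stands as the estimate; margin 1.8 kcal/mol. Counting this class alone, 401 steps give a median correction of +1.0 kcal/mol, four in five between +0.9 kcal/mol and +1.7 kcal/mol; this step lies inside that range. Knowing the class sharpens the estimate: add 1.0 kcal/mol to the electronic reaction energy of a further step to reach the one with zero-point energy, margin 0.7 kcal/mol (how far that range reaches from its median); a margin here is on the correction alone, not on the reaction energy's own accuracy. On this step the coarser rule adds nothing: -14.1 kcal/mol against -12.6 kcal/mol computed, 1.5 kcal/mol apart, inside the coarser rule's margin of 1.8 kcal/mol. The class's rule, worked likewise: -14.1 kcal/mol plus 1.0 kcal/mol gives -13.1 kcal/mol, 0.5 kcal/mol from the computed -12.6 kcal/mol, inside the class's margin of 0.7 kcal/mol; the nearer estimate is the class's.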